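`[Rh+2:2]<-1<-2<-3<-4([O:6]C(=[O:4])C(C)(C)C)(<-[cH]5[cH]1[cH-]2[cH]3[cH]45)<-[n:3]1c(-c2c(ccc[cH:1]2)OCC)nc(c2c1c(CCC)n[nH]2)O`

Next to the metal Rh2 sit N3 of a fused ring system, O6 of a carboxylate and a carbon ring held side-on, in this step: `[Rh+2:2]<-1<-2<-3<-4([O:6]C(=[O:4])C(C)(C)C)(<-[cH]5[cH]1[cH-]2[cH]3[cH]45)<-[n:3]1c(-c2c(ccc[cH:1]2)OCC)nc(c2c1c(CCC)n[nH]2)O>>[Rh+2:2]<-1<-2<-3<-4<-5(<-[O:6]=C([OH:4])C(C)(C)C)(<-[cH]6[cH]4[cH]1[cH]3[cH-]62)[c:1]1cccc(OCC)c1-c1nc(O)c2c(c(n[nH]2)CCC)[n:3]15`. The ligands of Rh2 at the start include cyclopentadienyl and pivalate. A neural network potential named OrbMol v2 supplied energies and geometries. The ring system around N3 carries a hydroxyl group and a fused ring with two adjacent nitrogens and a propyl chain. On the carbon beside N3 hangs a benzene ring, with an ethoxy group on one flank of that link and C1, still bearing H1, on the other. O4 and O6 share one carbon, which also bears a tertiary butyl group. By the drawing, Rh2-C1 and H1-O4 form, and C1-H1 breaks. What happens here is a carbon-hydrogen cleavage at rhodium in which a bound carboxylate takes the hydrogen.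

The drawing leaves several matters open. Does C1 already meet the metal before it loses H1? At the start C1 touches Rh2, although the drawing gives no bond. How does the metal approach C1 along the path? Rh2-C1 is 2.58 Å in the starting form, 2.20 Å at the top of the barrier and 2.01 Å in the final form. How far has the hydrogen travelled at the top, and where does it settle? In the starting form C1-H1 is 1.08 Å, at the top of the barrier 1.29 Å, and at the top of the barrier H1-O4 is 1.37 Å, in the final form 0.98 Å. Does it travel in line between C1 and O4? The angle C1-H1-O4 is 166° at the top of the barrier. The carboxylate ends as an acid still attached to the metal through O6. What happens to that attachment? Rh2-O6 passes from 2.03 Å through 2.06 Å at the top of the barrier to 2.13 Å. How does O6 stand towards C1 at the metal? At the top of the barrier the angle O6-Rh2-C1 comes to 100°. A new ring now joins C1 and N3 through Rh2. What bite does it have? The angle N3-Rh2-C1 is 77° at the top of the barrier and 79° in the final form.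

What does the passage cost? The complex holds a single positive charge, with no counterion. OrbMol v2 was fitted to ωB97M-V/def2-TZVPD, and a small network trained at this level on like steps corrected its electronic energies. The start is the form with one arm of the carboxylate free, and the cost of getting there from the chelate is not counted. Counting starts at the first minimum, in gas-phase electronic energy. The path crosses a saddle point 6.8 kcal/mol above the start. The path was followed from one starting conformer. The step ends 13.5 kcal/mol below its start, which leaves 20.3 kcal/mol for the reverse step. Zero-point energy is left out of the electronic energies, and a hydrogen moves in this step. Just this step of the cycle was computed.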